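The forecaster's first thought was that the amino group would swing from one atom to another inside the same molecule. The reactant is `N=[C:2]=[C:6](O)[N:9](O)[NH2:3]` and the product is `[H]/N=[C:2](/[C:6](O)=[N:9]\O)[NH2:3]`. Between the two drawings N3-N9 breaks and C2-N3 forms. C6-C2 drops to a single bond, and C6-N9 rises to a double bond. N3, N9, C6 and C2 are the four reacting atoms, so the transition state holds a ring of four atoms.

The forecaster reasoned that a shift through four centres would be an awkward arrangement, and it expected this to push the barrier up. Against that, the forecaster argued that the nitrogen-nitrogen bond should be weak by nature. It thought the hydroxyl group on one nitrogen and the lone pair on the other would weaken that bond further. The forecaster pictured C2 as a carbon that should readily accept a nucleophile, and it thought the lone pair of the amino nitrogen would play that part. The forecaster judged that the product should be the more stable side, and it expected this to pull the transition state away from the product side. Weighing these points, the forecaster concluded that the new carbon-nitrogen bond should still be long at the transition state. It expected the nitrogen-nitrogen bond to be stretched but not gone. The forecaster concluded that the transition state would be central.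

Now the calculation, geometry before energy. The saddle point shows N3-N9 at 1.79 Å and C2-N3 at 1.53 Å at the transition state. A word on terms for what comes next: by bond order is meant the Wiberg bond order in the IAO basis, by charge the IAO charge, at B3LYP-D3(BJ)/def2-SVP on the data set's geometries. The calculation gives N3-N9 with a bond order of 0.64 at the transition state and C2-N3 with a bond order of 0.83. The two bonds of the ring that stay in place throughout appear as C6-C2 with a bond order of 1.28 and C6-N9 with a bond order of 1.14. On how far each changing bond has come: N3-N9 has made 41% of its change in bond order, and C2-N3 has made 71% of its change in bond order. Setting the two side by side, at the transition state, N3-N9 is less advanced than C2-N3. For the pair as a whole, on average the two forming and breaking bonds stand at 56% of their change in bond order at the transition state. The charges on three ring atoms come out as a charge of -0.31 e on N3, a charge of 0.19 e on C2 and a charge of -0.01 e on N9.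

The remaining question is how high the saddle point stands. On the convention: what follows is electronic energy at B3LYP-D3/TZVP in the gas phase wherever nothing else is named, with each barrier counted from the reactant as the data set optimised it on its own. The energies are the RGD1 data set's own, at B3LYP-D3/TZVP; the set assigned the saddle point to this reaction with a trained classifier and reports no path followed from it at a DFT level; bond orders and charges are ours, at B3LYP-D3(BJ)/def2-SVP on the data set's geometries. The data set lists this step in the opposite direction: the side told here as the reactant is the one that it lists as the product, and the barrier told here is counted from the data set's own energies of the saddle point and of that side. For the amino shift the calculation gives a barrier of 45.0 kcal/mol in electronic energy at B3LYP-D3/TZVP in the gas phase (above the reactant as the data set optimised it on its own). Between the two sides the calculation gives a reaction energy in electronic energy at B3LYP-D3/TZVP in the gas phase (between the molecules of the two sides, each as the data set optimised it on its own) that comes to -51.1 kcal/mol. For the way back the calculation gives a 96.1 kcal/mol reverse barrier in electronic energy at B3LYP-D3/TZVP in the gas phase (above the product as the data set optimised it on its own).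

That leaves the forecast to be checked, item by item. On the breaking bond: the blind forecast of 1.85 Å for N3-N9 at the transition state came out 0.06 Å too long, which counts as a hit. On the forming bond: the forecast of 1.95 Å for C2-N3 came out 0.42 Å too long. On the look of the transition state: the blind forecast that the transition state would be central holds: the transition state is central. On the barrier: the blind forecast of 38.0 kcal/mol for the barrier in electronic energy at B3LYP-D3/TZVP in the gas phase (above the reactant as the data set optimised it on its own) came out 7.0 kcal/mol too low.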